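`C[C:9](F)=[C:6]=O.CC(C)[CH:7]=[O:1]`

At first sight of the two structures the forecaster thought of a ketene adding across an aldehyde. The forecaster reasoned that the aldehyde oxygen O1 would be the best nucleophile present and would attack the central ketene carbon C6. It reasoned that C6-O1 would therefore form well ahead of C9-C7. The forecaster argued that the fluorine on C9 would delay C9-C7, and that the methyl on C9 and the isopropyl group on C7 would push that distance out further. The forecaster reasoned that an aldehyde oxygen with nothing to activate its aldehyde would be a weak nucleophile toward the ketene, and that this weakness would show in the barrier. The forecaster concluded that the carbon-oxygen bond would be moderately advanced at the saddle point and that the carbon-carbon bond would stay long. The structure should still look more like a loose complex than a closed ring, and the forecaster judged the transition state central on balance.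

What has to be known, then? Who brings which atoms comes before anything else. Partner A is `C[C:9](F)=[C:6]=O`, which bears C6 and C9, and partner B is `CC(C)[CH:7]=[O:1]`, which bears O1 and C7. The product ring closes through two new bonds, C9-C7 and C6-O1. What kind of path links the two ends? The path has a single stage, and its saddle point carries a single imaginary frequency of 202i cm-1.

Energies need their terms fixed before they mean anything: what follows is electronic energy at ωB97M-V/def2-TZVP on geometries from B3LYP-D3(BJ)/def2-SVP in the gas phase wherever nothing else is named, with each barrier counted from the separated molecules. What does the whole step deliver? Between its two sides lies a reaction energy of -47.9 kcal/mol in electronic energy between the separate, relaxed molecules of the two sides at ωB97M-V/def2-TZVP//B3LYP-D3(BJ)/def2-SVP in the gas phase. And how high is the pass? The calculation gives a barrier of 12.3 kcal/mol in electronic energy above the separated molecules at B3LYP-D3(BJ)/def2-SVP in the gas phase. Beside it stands a barrier of 18.1 kcal/mol in electronic energy above the separated molecules at ωB97M-V/def2-TZVP//B3LYP-D3(BJ)/def2-SVP in the gas phase. The blind forecast of 30.0 kcal/mol for the barrier in electronic energy above the separated molecules at ωB97M-V/def2-TZVP//B3LYP-D3(BJ)/def2-SVP in the gas phase came out 11.9 kcal/mol too high.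

What is that climb spent on? The account opens with 26.2 kcal/mol of electronic energy to distort partner A into its transition-state shape at B3LYP-D3(BJ)/def2-SVP in the gas phase. Next comes 7.4 kcal/mol of electronic energy to distort partner B into its transition-state shape at B3LYP-D3(BJ)/def2-SVP in the gas phase. On the other side of the account stands an electronic interaction energy of -21.2 kcal/mol between the two distorted partners at the transition state at B3LYP-D3(BJ)/def2-SVP in the gas phase. Which orbital pairing lies closer across the two partners? The gap from the HOMO of partner A to the LUMO of partner B at B3LYP-D3(BJ)/def2-SVP, 5.5 eV, is larger than the gap from the HOMO of partner B to the LUMO of partner A at B3LYP-D3(BJ)/def2-SVP, 5.0 eV.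

Now the geometry: how far apart are the reacting atoms at the saddle point? The optimised structure has a C9-C7 distance of 2.57 Å at the transition state. The forecast of 2.30 Å for C9-C7 came out 0.27 Å too short. The second contact comes in at a C6-O1 distance of 1.56 Å. The forecast of 1.80 Å for C6-O1 came out 0.24 Å too long. What remains to the finished ring? The path ends with a C9-C7 distance of 1.55 Å at the product end of the path and a C6-O1 distance of 1.36 Å.

Distances leave bonding and charge unmeasured, and both need a definition: the charges are IAO charges and the bond orders are of Wiberg's kind, in the IAO basis, at B3LYP-D3(BJ)/def2-SVP. Which way has charge moved at the saddle point? Partner B has given up 0.16 e of charge at the transition state, and partner A has taken up 0.16 e of charge at the transition state. How much bond stands there? The new contacts show a C9-C7 bond order of 0.26 at the transition state and a C6-O1 bond order of 0.66. The original links of the partners stand at a C9-C6 bond order of 1.32 and a C7-O1 bond order of 1.37. How far is that along the way? C9-C7 has covered 28% of the way to its product bond order, and C6-O1 has covered 61% of the way to its product bond order. Over the pair, the two forming bonds have made 45% of their change in bond order on average. What sort of transition state stands here? The blind forecast that the transition state would be central holds: this is a central transition state.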